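Let us start with what the forecaster had in front of it. It had the two structures, the bonds that change, the level and the medium. It had no number from the calculation: no energy, no distance, no bond order. We put the same drawing on the board and reason from there.

`CO[C:1](=O)[C@@:5]1(C)[CH:9]=[CH:6][C:7](C(C)C)=[CH:8]1>>CO[C:1](=O)[C@@H:9]1[C:5](C)=[CH:8][C:7](C(C)C)=[CH:6]1`

The step drawn here, read from left to right, is a [1,5]-sigmatropic shift of an acyl group around a cyclopentadiene ring.

Let us read the drawing slowly. The ring has five carbons: C5, C9, C6, C7 and C8. In the reactant C5 is the saturated ring carbon, and it carries the methyl group and the ester group, whose carbonyl carbon is C1. C9 and C6 share one double bond of the ring, C7 and C8 share the other, and the isopropyl group stands on C7. On the right of the arrow C1 is bonded to C9, which keeps its hydrogen, and C5 keeps its methyl group and has a double bond to C8. C1-C5 breaks and C1-C9 forms in the same step. C5-C8 and C6-C7 rise to double bonds, while C9-C6 and C7-C8 drop to single bonds.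

What would somebody make of this from the structures alone? The forecaster reasoned that the carbonyl carbon would offer an empty, low-lying antibonding orbital to the diene at the transition state. It expected that orbital to make the migration easy. The forecaster assumed that freeing the quaternary C5 would trim the barrier a little. The forecaster pictured a bridged transition state with C1 bound to both C5 and C9. Both partial bonds should be stretched beyond a normal single bond. The forecaster judged that the product would be the more stable side with its methyl group on a double bond. That should pull the transition state slightly toward the reactant and leave C1-C5 a little shorter than C1-C9. The forecaster concluded that the transition state would still be central overall.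

We turn to the calculation, and we fix our convention on the board: unless something else is named, an energy here is a free energy (low modes after Grimme, 1 M) at ωB97M-V/def2-TZVP on geometries from B3LYP-D3(BJ)/def2-SVP in the gas phase, and a barrier is counted from the reactant at its lowest located minimum. In the calculation, the climb from the reactant comes out as a 29.6 kcal/mol barrier in free energy (low modes after Grimme, 1 M) above the reactant at its lowest located minimum at ωB97M-V/def2-TZVP//B3LYP-D3(BJ)/def2-SVP in the gas phase. The blind forecast of 24.0 kcal/mol for the barrier in free energy (low modes after Grimme, 1 M) above the reactant at its lowest located minimum at ωB97M-V/def2-TZVP//B3LYP-D3(BJ)/def2-SVP in the gas phase was 5.6 kcal/mol too low. For the two ends of the step we note a reaction energy in free energy (low modes after Grimme, 1 M) between the separate, relaxed molecules of the two sides at ωB97M-V/def2-TZVP//B3LYP-D3(BJ)/def2-SVP in the gas phase that comes to -3.8 kcal/mol.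

Now let us look at the saddle point itself. The optimised structure has a single imaginary frequency of 619i cm-1, and along the path the bonds change in one stage. The bond that breaks has a C1-C5 distance of 1.53 Å at the reactant end of the path. At the saddle point we find a C1-C5 distance of 1.89 Å at the transition state. The forecast of 2.12 Å for C1-C5 was 0.23 Å too long. The new bond has a C1-C9 distance of 1.52 Å at the product end of the path. The saddle point itself has a C1-C9 distance of 1.88 Å at the transition state. The forecast of 2.22 Å for C1-C9 was 0.34 Å too long.

Next we want the electrons' side of the same structure. The charges are IAO charges and the bond orders are of Wiberg's kind, in the IAO basis, at B3LYP-D3(BJ)/def2-SVP. Around the ring we have C5-C8 with a bond order of 1.31 at the transition state and C6-C7 with a bond order of 1.39. The two ring bonds drawn double in the reactant show C9-C6 with a bond order of 1.36 and C7-C8 with a bond order of 1.43. At the migrating carbon we write down C1-C9 with a bond order of 0.44 and C1-C5 with a bond order of 0.43.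

How far have these two come? C1-C9 has covered 46% of the way to its product bond order, and C1-C5 has covered 54% of the way to its product bond order. The two forming and breaking bonds have made 50% of their change in bond order on average. For the step as a whole the calculation has a synchronicity of 0.92 at the transition state. On the look of the saddle point, the blind forecast that the transition state would be central holds: this is a central transition state.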